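`CS[C@]1(C)C[C@H:3]2[C:9](=O)[O:7][C@@H:4]1[CH:8]=[CH:2]2`

Look at the drawn bicycle and start with the neighbours of the reacting atoms. C4 carries the ring oxygen O7 and stands next to a quaternary carbon with a methyl and a methylthio group. C3 carries the carbonyl carbon C9 and stands next to a ring methylene. C2 and C8 share a double bond, with C2 joined to C3 and C8 joined to C4. Here is the step as drawn: `CS[C@]1(C)C[C@H:3]2[C:9](=O)[O:7][C@@H:4]1[CH:8]=[CH:2]2>>O=[C:9]=[O:7].CS[C@]1(C)C[CH:3]=[CH:2][CH:8]=[CH:4]1`.

As drawn, from left to right, this step is a retro-Diels-Alder loss of carbon dioxide from the bicyclic adduct of a 2-pyrone and an alkene.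

Which bonds change? You can see that C3-C9 and C4-O7 break. C3-C2 and C8-C4 rise to double bonds, O7-C9 rises to a double bond, and C2-C8 drops to a single bond.

What would you estimate from the structures alone? The forecaster reasoned that the strong double bonds of carbon dioxide would help the barrier along. It also reasoned that the step would trade the two breaking sigma bonds for strong carbon-oxygen pi bonds and a conjugated diene. The forecaster expected a clearly downhill step that would stay short of dramatic because the lactone should be well bonded.

How high is the climb? The level is ωB97M-V/def2-TZVP//B3LYP-D3(BJ)/def2-SVP in the gas phase, the energies are given in electronic energy and a barrier is counted from the reactant at its lowest located minimum, unless something else is named. Reaching the saddle point costs a 36.2 kcal/mol barrier above the reactant at its lowest located minimum, in electronic energy at ωB97M-V/def2-TZVP//B3LYP-D3(BJ)/def2-SVP in the gas phase. The blind forecast of 29.0 kcal/mol for the barrier in electronic energy above the reactant at its lowest located minimum at ωB97M-V/def2-TZVP//B3LYP-D3(BJ)/def2-SVP in the gas phase was 7.2 kcal/mol too low.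

Now bring in the vibrations. With the zero-point term you arrive at a 33.8 kcal/mol barrier above the reactant at its lowest located minimum, in electronic energy with zero-point energy at ωB97M-V/def2-TZVP//B3LYP-D3(BJ)/def2-SVP in the gas phase. Turn to enthalpy and you find a 34.0 kcal/mol barrier above the reactant at its lowest located minimum, in enthalpy at ωB97M-V/def2-TZVP//B3LYP-D3(BJ)/def2-SVP in the gas phase. Free energy brings a 33.7 kcal/mol barrier above the reactant at its lowest located minimum, in free energy (harmonic, 1 atm) at ωB97M-V/def2-TZVP//B3LYP-D3(BJ)/def2-SVP in the gas phase. Treat the low modes and you have a 33.5 kcal/mol barrier above the reactant at its lowest located minimum, in free energy (low modes after Grimme, 1 atm) at ωB97M-V/def2-TZVP//B3LYP-D3(BJ)/def2-SVP in the gas phase.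

What about the standard state? The standard state of a free energy for a dissolved species is a fixed reference concentration, taken on the molar scale. On that scale the harmonic treatment yields a 33.7 kcal/mol barrier above the reactant at its lowest located minimum, in free energy (harmonic, 1 M) at ωB97M-V/def2-TZVP//B3LYP-D3(BJ)/def2-SVP in the gas phase. The low-mode treatment there yields a 33.5 kcal/mol barrier above the reactant at its lowest located minimum, in free energy (low modes after Grimme, 1 M) at ωB97M-V/def2-TZVP//B3LYP-D3(BJ)/def2-SVP in the gas phase.

Where does the count start? Up to now every barrier has been counted from the reactant at its lowest located minimum. The path has its own starting minimum, and from there you meet a 35.2 kcal/mol barrier above the minimum at the reactant end of the path, in electronic energy at ωB97M-V/def2-TZVP//B3LYP-D3(BJ)/def2-SVP in the gas phase.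

Where does the step lead?

The path ends with a -9.1 kcal/mol reaction energy between the minima at the two ends of the path, in electronic energy at ωB97M-V/def2-TZVP//B3LYP-D3(BJ)/def2-SVP in the gas phase. The geometry level gives a -13.1 kcal/mol reaction energy between the minima at the two ends of the path, in electronic energy at B3LYP-D3(BJ)/def2-SVP in the gas phase. The products then show a -4.1 kcal/mol reaction energy between the separate, relaxed molecules of the two sides, in electronic energy at ωB97M-V/def2-TZVP//B3LYP-D3(BJ)/def2-SVP in the gas phase. The blind forecast of -14.0 kcal/mol for the reaction energy in electronic energy between the separate, relaxed molecules of the two sides at ωB97M-V/def2-TZVP//B3LYP-D3(BJ)/def2-SVP in the gas phase was 9.9 kcal/mol too low.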